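In the reaction `C[C@@]1(CO)C[C@@H:3]2[CH:8]=[CH:7][C@H:2]1[N:6]=[N:1]2>>C[C@@]1(CO)C[CH:3]=[CH:8][CH:7]=[CH:2]1.[N:1]#[N:6]`, the quaternary carbon bonded to C2 bears a methyl group and a hydroxymethyl group, and the carbon bonded to C3 on that same side of the molecule is a methylene group. C2 and C3 each carry one hydrogen, and each is bonded to one nitrogen and to one alkene carbon: N6 and C7 at C2, N1 and C8 at C3. N1 and N6 are joined by a double bond and form a two-atom link between C2 and C3; C7 and C8, also joined by a double bond, form a second two-atom link between the same carbons. One molecule goes to two. C3-N1 breaks and N6-C2 breaks, which takes both nitrogens out of the ring and leaves C2 and C3 with a hydrogen each and no nitrogen. N1-N6 rises to a triple bond in the released dinitrogen. C3-C8 rises to a double bond, C2-C7 rises to a double bond, and C7-C8 drops to a single bond, giving a carbon ring that holds a diene running from C3 through C8 and C7 to C2.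

A card (a summary in numbers, counted over reactions of one class) of this reaction's class rests on 37 reactions that we have computed ourselves; each is, as drawn, a retro-Diels-Alder loss of dinitrogen from the bridged adduct of an azine and an alkene or allene; these reactions all start from the adduct of 3-methyl-1,2,4,5-tetrazine, pyridazine or a 1,2,4-triazine, and ethene, a monosubstituted alkene, an (E)-1,2-disubstituted alkene, a 1,1-disubstituted alkene or a cyclopropene; in all they have 9 to 12 non-hydrogen atoms. Measured from the minimum at the reactant end of the path, every barrier here is an electronic energy at ωB97M-V/def2-TZVP//B3LYP-D3(BJ)/def2-SVP in the gas phase. The card's barriers have a median of 10.0 kcal/mol; eight of ten lie between 8.8 kcal/mol and 11.4 kcal/mol. The card's test on itself: each member is left out in turn and given the median of the others; the mean absolute error is 0.8 kcal/mol, and 92% of the estimates lie within two kcal/mol. For this reaction the estimate, the median of the other members, is 10.0 kcal/mol. This reaction's calculated barrier is 9.6 kcal/mol. This reaction's barrier falls inside the span of eight of ten of the card's barriers. The estimate came out 0.4 kcal/mol too high, a miss smaller than the card's mean error of 0.8 kcal/mol. The card tells the two breaking bonds by their length: in each of its reactions the shorter one and the longer one; at the saddle point, the shorter breaking bond (C3-N1 here) measures 1.79 Å to 1.82 Å in eight of ten of the card's reactions, 1.81 Å by the card's estimate and 1.81 Å in the calculation; the longer breaking bond (N6-C2 here) measures 1.81 Å to 1.84 Å in eight of ten of the card's reactions, 1.83 Å by the card's estimate and 1.82 Å in the calculation.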